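The 2-pyridyl member: `c1ccc(/[CH:4]=[CH:7]/[O:6][CH2:8][C:1]#[CH:9])nc1>>c1ccc([C@@H:4]([CH:9]=[C:1]=[CH2:8])[CH:7]=[O:6])nc1`

The phenoxy member: `c1ccc(O/[CH:4]=[CH:7]/[O:6][CH2:8][C:1]#[CH:9])cc1>>c1ccc(O[C@@H:4]([CH:9]=[C:1]=[CH2:8])[CH:7]=[O:6])cc1`

The two reactions drawn here belong to one class: read from left to right, each is a propargyl Claisen-type [3,3]-sigmatropic rearrangement to an allene.

Same in both the 2-pyridyl member and the phenoxy member: a chain of six atoms running C4, C7, O6, C8, C1, C9. C4 and C7 share a double bond, O6 links C7 to the methylene carbon C8, and C1 and C9 are the two alkyne carbons, with C9 the terminal one carrying its hydrogen. Each molecule is a propargyl vinyl ether. The bond changes are the same as well. C4-C9 forms, joining the two ends of the chain, and O6-C8 breaks; at the transition state the reacting atoms form a ring of six atoms. C7-O6 rises to a double bond, C4-C7 drops to a single bond, C8-C1 rises to a double bond, and C1-C9 drops from triple to double. The one changed group stands on C4: the 2-pyridyl member has a pyridine ring bonded there through the ring carbon next to the nitrogen, and the phenoxy member has an oxygen bonded there that carries a phenyl ring. The group sits directly on an atom that gains a bond. Each product is an aldehyde, with C7 as its carbonyl carbon and O6 as its oxygen. C4 now holds hydrogen, the group, C7 and C9, while C9, C1 and C8 make up the allene, with C8 as its methylene end.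

The level and the medium stay the same throughout: B3LYP-D3(BJ)/def2-SVP, in the gas phase; both members' barriers are counted from the reactant at its lowest located minimum; both kinds of energy are computed on one set of geometries, optimised at B3LYP-D3(BJ)/def2-SVP, with the harmonic frequencies from there; which barrier is the lower is said only for gaps over 1.0 kcal/mol; for the free energies every molecule counts as an ideal gas at 1 atm and 298.15 K.

In electronic energy the calculation gives 28.5 kcal/mol for the 2-pyridyl member and 24.0 kcal/mol for the phenoxy member, a gap of 4.5 kcal/mol with the phenoxy member as the lower.

In free energy one finds a barrier of 26.9 kcal/mol for the 2-pyridyl member and of 23.1 kcal/mol for the phenoxy member; the phenoxy member's is the lower by 3.8 kcal/mol.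

The change from electronic energy to free energy moves the 2-pyridyl member's barrier by -1.6 kcal/mol and the phenoxy member's by -0.9 kcal/mol; the gap, the phenoxy member's barrier less the 2-pyridyl member's, goes from -4.5 kcal/mol to -3.8 kcal/mol: a move of 0.7 kcal/mol.

For the 79 pairs counted in this class, which 54 reactions make up, a single barrier moves by a median of 1.0 kcal/mol, the gap of a pair by a median of 0.5 kcal/mol, signs left aside; eight of ten gaps stay within 1.0 kcal/mol; the order that is called in electronic energy, in 64 pairs, stands in free energy in 62, is turned round in none and is too close to call in 2; this pair is among those counted.

Should a further pair of this class come up, the estimate of the gap in free energy is the gap in electronic energy, to within 1.0 kcal/mol in eight cases of ten; a single barrier is another matter: its median move, 1.0 kcal/mol, is at least twice the gap's, 0.5 kcal/mol; the 1.0 kcal/mol comes from the spread of the gaps' moves and says nothing of the error of the harmonic treatment.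

For this pair the gap's move is 0.7 kcal/mol: within the 1.0 kcal/mol that covers eight cases of ten; the order of the two holds, with the phenoxy member the lower in electronic energy as in free energy.

How often such an estimate holds was counted on some computed cases of the class; for further cases it may hold less often.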